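`C[N+:1](=[CH2:4])[C-:7](C#N)[CH:2]=[O:9]>>C[N:1]1[CH2:4][O:9][CH:2]=[C:7]1C#N`

`COC[C:2]([C-:7](C#N)[N+:1](C)=[CH2:4])=[O:9]>>COC[C:2]1=[C:7](C#N)[N:1](C)[CH2:4][O:9]1`

The two reactions drawn here belong to one class: read from left to right, each is a ring closure of an acyl azomethine ylide to a 4-oxazoline.

Both reactions share one reacting skeleton. The hydrogen member and the methoxymethyl member each start from an open-chain ylide in which N1, carrying a methyl group and a positive formal charge, is double-bonded to the methylene carbon C4 and single-bonded to C7. C7 bears the negative formal charge and a cyano group, and it is joined to the carbonyl carbon C2, whose oxygen is O9. In both members the one bond that forms is C4-O9, between the methylene carbon and the carbonyl oxygen, and no bond breaks. The other changes as drawn are changes of bond order: N1-C4 drops to a single bond, C2-O9 drops to a single bond, and C7-C2 rises to a double bond. Each product is a neutral five-membered ring of one nitrogen, one oxygen and three carbons, with the cyano group on a ring double bond. The members differ in one group, the substituent on C2: a hydrogen atom in the hydrogen member, a methoxymethyl group in the methoxymethyl member. C2 is not an end of the new bond; it stands directly bonded to O9, which is.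

The barriers are given at B3LYP-D3(BJ)/def2-SVP, in the gas phase, all of them; one set of geometries, from B3LYP-D3(BJ)/def2-SVP, serves both kinds of energy, and the harmonic frequencies come from there too; a gap is called only where it is larger than 1.0 kcal/mol; for either member a barrier is the height above the reactant at its lowest located minimum; to get the zero-point-corrected energy, the harmonic vibrations' zero-point energy is added to the electronic energy.

The barriers in electronic energy are 11.1 kcal/mol for the hydrogen member and 9.4 kcal/mol for the methoxymethyl member, a gap of 1.7 kcal/mol with the methoxymethyl member as the lower.

For the hydrogen member the barrier in the zero-point-corrected energy is 11.0 kcal/mol, for the methoxymethyl member it is 9.2 kcal/mol; the gap is 1.8 kcal/mol, and the lower barrier is the methoxymethyl member's.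

With the change of the kind of energy the hydrogen member's barrier moves by -0.1 kcal/mol and the methoxymethyl member's by -0.2 kcal/mol: the gap (the methoxymethyl member's barrier less the hydrogen member's) goes from -1.7 kcal/mol to -1.8 kcal/mol and so moves by 0.1 kcal/mol.

With 30 pairs of 33 reactions of this class counted, by size, the median move is 0.2 kcal/mol for a barrier and 0.1 kcal/mol for a gap, and eight gaps of ten move by 0.1 kcal/mol or less; the order that is called in electronic energy, in 16 pairs, stands in the zero-point-corrected energy in 16, is turned round in none and is too close to call in none; the class's count takes in this pair too.

As for a further pair of this class, take the gap in electronic energy as the estimate of the gap in the zero-point-corrected energy, usually to within 0.1 kcal/mol; a single barrier is another matter: its median move, 0.2 kcal/mol, is at least twice the gap's, 0.1 kcal/mol; these numbers leave aside how near the harmonic treatment comes to the truth.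

The gap of this pair moves by 0.1 kcal/mol, which lies within the 0.1 kcal/mol that covers eight cases of ten; the order of the two holds, with the methoxymethyl member the lower in electronic energy as in the zero-point-corrected energy.

How often such an estimate holds was counted on some computed cases of the class; for further cases it may hold less often.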